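Let us put the reactant on the board, `N[C:5](=[O:6])[CH2:3][C:9]#[N:1]`, and read it as drawn. C5 is a carbonyl carbon: it carries an amino group, the oxygen O6 and the methylene carbon C3. C3 in turn holds the cyano group, whose carbon is C9 and whose nitrogen is N1. On the right we draw the product, `N[C:5]([O:6][N+:1]#[C-:9])=[CH2:3]`. There O6 is bonded to N1, C9 stands at the end with a formal negative charge, N1 has a formal positive charge, and C3 is a terminal methylene carbon.

Two bonds change as drawn. O6-N1 forms. C3-C9 breaks. Within the skeleton, C5-C3 rises to a double bond and C5-O6 drops to a single bond. The reacting atoms O6, C5, C3, C9 and N1 make a ring of five atoms at the transition state.

What would one expect from the drawings alone? The forecaster reasoned that a strong carbon-carbon bond would be traded for a weak oxygen-nitrogen bond. It reasoned that the nitrile and the amide carbonyl would each be given up for something poorer, so the product should lie high. From this the forecaster concluded that the transition state should look like the product. The forecaster expected the long travel of the migrating group and poor overlap in the bridging arrangement to set the height of the barrier. On the sequence, the forecaster thought that the cyano group would have to lift away from C3 before N1 could reach O6. The forecaster expected no intermediate, with a single transition state linking the two ends.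

Now we walk along the path, and we need our conventions: what follows is electronic energy at B3LYP-D3(BJ)/def2-SVP in the gas phase wherever nothing else is named, with each barrier counted from the minimum at the reactant end of the path, and the bond orders are of Wiberg's kind, in the IAO basis.

We look at the two bonds at the start of the stretch, watching the distance from O6 to N1 against the bond that still holds the cyano group on C3. 1% into the stretch of the path in which the bonds change, the electronic energy at B3LYP-D3(BJ)/def2-SVP in the gas phase stands at 41.2 kcal/mol above the minimum at the reactant end of the path; O6-N1 is 2.05 Å long (bond order 0.12), C3-C9 is 1.48 Å long (1.06).

Next we ask where the top sits and how high it is. The calculation gives a 114.8 kcal/mol barrier in electronic energy above the minimum at the reactant end of the path at B3LYP-D3(BJ)/def2-SVP in the gas phase. Beside it, on the same geometries, the calculation gives a 115.2 kcal/mol barrier in electronic energy above the minimum at the reactant end of the path at ωB97M-V/def2-TZVP//B3LYP-D3(BJ)/def2-SVP in the gas phase. On the height: the blind forecast of 65.0 kcal/mol for the barrier in electronic energy above the minimum at the reactant end of the path at B3LYP-D3(BJ)/def2-SVP in the gas phase came out 49.8 kcal/mol too low.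

Where along the stretch does this top lie? The calculation finds that the transition state lies at 69% of the stretch of the path in which the bonds change. On its position: the blind forecast that the transition state would be late holds: judged by how far the bond changes have come, the transition state is late.

Which of the two bonds has come how far there? The calculation finds that O6-N1 is further along than C3-C9 at the transition state. On the sequence: the blind forecast that C3-C9 would change before O6-N1 along the path does not hold: along the path O6-N1 changes before C3-C9.

Is there any resting place on the way? On the shape of the path: the forecast that the path would run in one stage holds: the path has a single stage.

Finally we go to the product end of the stretch and look once again at the same two bonds and at the energy. 100% into the stretch of the path in which the bonds change, the electronic energy at B3LYP-D3(BJ)/def2-SVP in the gas phase stands at 107.4 kcal/mol above the minimum at the reactant end of the path; O6-N1 is 1.34 Å long (bond order 1.03), C3-C9 is 2.57 Å long (0.10).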